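Look at what the forecaster had on the desk: two drawn reactants, one drawn product, the bonds that change, and the method to be used. What was missing? Every number of the calculation. The reactants are `C#[C:9][C:2](=C)C` and `N[CH:6]=[O:4]`, and the product is `C#[C:9][CH:6](N)[O:4][C:2](=C)C`. You can read the change off the drawings. C9-C6 forms and C2-O4 forms. C2-C9 breaks. C6-O4 drops to a single bond. The four reacting atoms C2, C9, C6 and O4 make a ring of four atoms at the transition state.

How did the reasoning go from there? The forecaster reasoned that a four-centre exchange between a sigma bond and a pi bond would have poor orbital overlap. It reasoned that nothing in the two molecules would help, neither a catalyst nor polar activation. The forecaster judged the breaking carbon-carbon bond to be short, stiffened by conjugation and very strong for a single bond. It thought that the amino group would donate into the carbonyl group, so that C6 should be a poorer electrophile. From these reasons a very high barrier was expected.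

What about the geometry? The forecaster pictured the alkynyl carbon bridging C2 and C6, so that C2-C9 should be clearly stretched but not broken. It reasoned that the pi system at C2 could take part in the attack by oxygen, so that C2-O4 should be partly formed and beyond an ether length. The forecaster thought that both bonds would be roughly equally transformed. It argued that the energy of the step would pull the transition state toward the product, but that the extreme barrier would keep that shift small. The position guessed was therefore central.

Bond orders (Wiberg, IAO basis) and IAO charges are ours, at B3LYP-D3(BJ)/def2-SVP on the geometries of the RGD1 data set. The saddle point and the energies are that set's own: electronic energies at B3LYP-D3/TZVP in the gas phase, each side as the set optimised it, each molecule on its own. The set assigned the saddle point to this reaction with a trained classifier, and it reports no path followed from it at a DFT level.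

Begin with the ring itself. The optimised saddle point shows C2-O4 at 1.49 Å at the transition state. On that carbon-oxygen distance: the forecast of 1.85 Å for C2-O4 was 0.36 Å too long. Next to it in the ring you find C2-C9 at 1.78 Å. The forecast of 2.00 Å for C2-C9 was 0.22 Å too long. The remaining contact is C9-C6 at 2.31 Å.

How do the bond orders look at this geometry? The analysis has C2-O4 with a bond order of 0.80 and C2-C9 with a bond order of 0.62. For the two forming bonds, the bond order of C9-C6 at the transition state, 0.18, is smaller than that of C2-O4, 0.80. The carbonyl bond appears as C6-O4 with a bond order of 1.23 at the transition state.

How far has each bond come? In shares of the change, C2-O4 has made 81% of its change in bond order, and C2-C9 has made 44% of its change in bond order. So C2-O4 is well ahead of C2-C9, against the guess that the two would be roughly equally transformed. For the new carbon-carbon bond, C9-C6 has made 18% of its change in bond order. The spread among the three is expressed by a synchronicity of 0.65 at the transition state. Now average them: on average the three forming and breaking bonds stand at 47% of their change in bond order at the transition state. As to where the saddle point lies, the blind forecast that the transition state would be central holds: the transition state is central.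

Now the energies. The calculation gives a reaction energy that comes to 14.5 kcal/mol. For the way back there is a reverse barrier above the product that comes to 75.0 kcal/mol. And how high is the forward climb? The data set has a barrier above the separate reactants that comes to 89.5 kcal/mol. Set against that number, the blind forecast of 95.0 kcal/mol for the barrier was 5.5 kcal/mol too high.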